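Which groups sit on or next to the reacting atoms? In the step `COC(=O)[C@@H]1[C@@H](OC)[C@:6]2(C)[N:7]=[CH:5][C@H:8]1[N:1]=[N:2]2>>COC(=O)[C@@H]1[C@@H](OC)[C:6](C)=[N:7][CH:5]=[CH:8]1.[N:1]#[N:2]`, C6 bears a methyl group and has as a neighbour a carbon with a methoxy group; C8 bears one hydrogen and has as a neighbour a carbon with the methyl ester group. As drawn, from left to right, this step is a retro-Diels-Alder loss of dinitrogen from the bicyclic adduct of an azine and an alkene.

What is the reactant? C6 and C8 are its two bridgehead atoms, joined by three bridges of two atoms each: N2 and N1 with a double bond between them, N7 and C5 with a double bond between them, and the two substituted carbons with a single bond between them. Any two of these bridges close a ring of six atoms.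

What stands on the product side? Two molecules. One is `COC(=O)[C@@H]1[C@@H](OC)[C:6](C)=[N:7][CH:5]=[CH:8]1`, a monocycle of six ring atoms, five of them carbon. The other is `N#N`, the dinitrogen molecule.

Which bonds are gone, and which change? C6-N2 breaks and N1-C8 breaks. No bond forms between atoms that were apart in the reactant. C6-N7 rises to a double bond, C8-C5 rises to a double bond, and C5-N7 drops to a single bond. N2-N1, drawn double in the reactant, stands as the triple bond of dinitrogen.

What surrounds the bridgehead atoms on the product side? C6 has three neighbours: the methyl carbon, N7 and the methoxy-bearing carbon. C8 also has three: C5, the ester-bearing carbon and its hydrogen. Both are drawn as stereocentres in the reactant, and neither is one in the product.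

Electronic energies in the gas phase are used throughout; the two levels differ in how the energy is computed, not in the structures: the geometries are those of B3LYP-D3(BJ)/def2-SVP; by reaction energy is meant the difference between the separate, relaxed molecules of the two sides. This step's reaction energy reads -36.4 kcal/mol at M06-2X/def2-TZVP and -33.7 kcal/mol at ωB97M-V/def2-TZVP: a shift of +2.7 kcal/mol. Over 538 counted steps of this class, shifts run from +1.8 kcal/mol to +2.5 kcal/mol in eight cases of ten, with a median of +2.1 kcal/mol; among those counted, this step lies over that span. On a further step of the class, the class's rule gives that step's reaction energy at ωB97M-V/def2-TZVP as the one at M06-2X/def2-TZVP plus 2.1 kcal/mol, usually to within 0.4 kcal/mol, as far as that span reaches from the median; the margin is on the shift between the two levels alone, not on how accurate either level is. Applied to this step, the rule turns -36.4 kcal/mol into -34.3 kcal/mol (plus 2.1 kcal/mol), where ωB97M-V/def2-TZVP gives -33.7 kcal/mol; the two values lie 0.6 kcal/mol apart, outside the margin.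

How often such an estimate holds was counted on some computed cases of the class; for further cases it may hold less often.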